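Look first at the ring as drawn in `N#C[C:8]1(C#N)[CH2:5][N:6]1c1c(F)c(F)c(F)c(F)c1F`. Three atoms make it up: C8, C5 and N6. C8 carries two cyano groups, C5 is a bare methylene, and N6 carries an aryl ring. What do we change? We change that aryl ring and nothing else: it is pentafluorophenyl here and 4-fluorophenyl in `N#C[C:8]1(C#N)[CH2:5][N:6]1c1ccc(F)cc1`. The varied group sits directly on N6, an atom whose bond to C5 takes part in the reaction. What has to happen? C8-C5 breaks, N6-C5 rises to a double bond, and you end with a negative formal charge on C8 and a positive one on N6. You can follow the labels in `N#C[C:8]1(C#N)[CH2:5][N:6]1c1c(F)c(F)c(F)c(F)c1F>>N#C[C-:8](C#N)[N+:6](c1c(F)c(F)c(F)c(F)c1F)=[CH2:5]`.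

What would you guess from these structures alone? The forecaster reasoned that N6 would turn into a positive nitrogen along the path. It expected an electron-poor aryl group to act in the wrong direction on such a nitrogen. It thought the pentafluorophenyl group would pull lone-pair density out of N6 in the reactant and offer little help at the transition state. It expected the 4-fluorophenyl group to be nearly neutral and to give the forming double bond some support. The forecaster assumed that the cyano-bearing C8 would take up much of the charge change, and that this would moderate the effect. The forecaster concluded that the 4-fluorophenyl member would have the lower barrier, and that the pentafluorophenyl barrier would stand above it by a moderated gap.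

What follows is electronic energy at ωB97M-V/def2-TZVP on geometries from B3LYP-D3(BJ)/def2-SVP in the gas phase wherever nothing else is named, with each barrier counted from the reactant at its lowest located minimum. The blind forecast that the 4-fluorophenyl member would have the lower barrier holds: the barrier in electronic energy above the reactant at its lowest located minimum at ωB97M-V/def2-TZVP//B3LYP-D3(BJ)/def2-SVP in the gas phase for the 4-fluorophenyl member, 32.5 kcal/mol, is lower than that for the pentafluorophenyl member, 38.5 kcal/mol. On the size of the effect, the blind forecast of 3.0 kcal/mol for the gap by which the 4-fluorophenyl member would lie below the other, both barriers taken in electronic energy above the reactant at its lowest located minimum at ωB97M-V/def2-TZVP//B3LYP-D3(BJ)/def2-SVP in the gas phase, came out 3.0 kcal/mol too small. From one member to the other, the barrier in electronic energy above the reactant at its lowest located minimum at ωB97M-V/def2-TZVP//B3LYP-D3(BJ)/def2-SVP in the gas phase of the 4-fluorophenyl member lies 6.0 kcal/mol below that of the pentafluorophenyl member.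

Now go to each transition state. The bond to ask about is C8-C5, the ring bond that breaks. By bond order is meant the Wiberg bond order in the IAO basis, at B3LYP-D3(BJ)/def2-SVP. How far has C8-C5 come? The share of its change in bond order that C8-C5 has made at the transition state of the pentafluorophenyl member, 62%, and that at the transition state of the 4-fluorophenyl member, 58%, are about the same. Where, then, does each saddle point lie along the step? The transition state of the pentafluorophenyl member is late, and the transition state of the 4-fluorophenyl member is central. And where does the step end? The reaction energy in electronic energy between the separate, relaxed molecules of the two sides at ωB97M-V/def2-TZVP//B3LYP-D3(BJ)/def2-SVP in the gas phase for the 4-fluorophenyl member, 6.4 kcal/mol, is lower than that for the pentafluorophenyl member, 10.8 kcal/mol. How far does the effect hang on the level? Finally, the barrier in electronic energy above the reactant at its lowest located minimum at B3LYP-D3(BJ)/def2-SVP in the gas phase for the pentafluorophenyl member, 29.2 kcal/mol, is higher than that for the 4-fluorophenyl member, 24.4 kcal/mol.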